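Start with what sits on the reacting atoms in `COC(=O)[CH:4]=[N+:9]=[N-:3].c1coc([C:1]#[CH:2])c1>>COC(=O)[C@@H:4]1[N:9]=[N:3][CH:2]=[C:1]1c1ccco1`. In the diazo compound, C4 carries one hydrogen and the ester group, and it is joined to N9, which is joined to the end nitrogen N3. In the alkyne, C1 carries the furan ring and C2 carries one hydrogen.

The step drawn here, read from left to right, is a 1,3-dipolar cycloaddition of a diazo compound to an alkyne.

C4-C1 forms and N3-C2 forms. The product ring has five atoms: C4, N9, N3, C2 and C1.

How hard should this be? The forecaster reasoned that the furan ring would conjugate with the alkyne and stabilize the transition state somewhat. The forecaster reasoned that a weak pi bond of the alkyne and the delocalized pi system of the dipole would be traded for two new sigma bonds. It expected that trade to pay, with a carbon-carbon double bond and an azo linkage kept in the new ring. It also expected the ring formed here to limit the gain.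

The saddle point in question is s-cis, with the carbonyl oxygen of the ester on the same side of its bond to C4 as C4-N9.

Here the level is ωB97M-V/def2-TZVP//B3LYP-D3(BJ)/def2-SVP in the gas phase, energies are told in electronic energy and a barrier is measured from the separated molecules, save where something else is named. The calculation gives a barrier of 18.5 kcal/mol at ωB97M-V/def2-TZVP//B3LYP-D3(BJ)/def2-SVP in the gas phase, in electronic energy, above the separated molecules. The blind forecast of 16.0 kcal/mol for the barrier in electronic energy above the separated molecules at ωB97M-V/def2-TZVP//B3LYP-D3(BJ)/def2-SVP in the gas phase came out 2.5 kcal/mol too low.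

That is one way of quoting the climb. Zero-point energy is the first thing to put on, which brings a barrier of 19.3 kcal/mol at ωB97M-V/def2-TZVP//B3LYP-D3(BJ)/def2-SVP in the gas phase, in electronic energy with zero-point energy, above the separated molecules. Next in line is a barrier of 18.9 kcal/mol at ωB97M-V/def2-TZVP//B3LYP-D3(BJ)/def2-SVP in the gas phase, in enthalpy, above the separated molecules. Then comes a barrier of 31.8 kcal/mol at ωB97M-V/def2-TZVP//B3LYP-D3(BJ)/def2-SVP in the gas phase, in free energy (harmonic, 1 atm), above the separated molecules.

The treatment after Grimme gives each vibration an entropy between that of a harmonic oscillator and that of a free rotor, the closer to the rotor the softer the vibration, and it leaves zero-point energy and enthalpy harmonic. That treatment yields a barrier of 32.9 kcal/mol at ωB97M-V/def2-TZVP//B3LYP-D3(BJ)/def2-SVP in the gas phase, in free energy (low modes after Grimme, 1 atm), above the separated molecules. A change of standard state gives a barrier of 29.9 kcal/mol at ωB97M-V/def2-TZVP//B3LYP-D3(BJ)/def2-SVP in the gas phase, in free energy (harmonic, 1 M), above the separated molecules. With both changes in place, the figure is a barrier of 31.0 kcal/mol at ωB97M-V/def2-TZVP//B3LYP-D3(BJ)/def2-SVP in the gas phase, in free energy (low modes after Grimme, 1 M), above the separated molecules.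

All of these start from the two molecules apart. There is a second place to start the count. From there the calculation has a barrier of 23.9 kcal/mol at ωB97M-V/def2-TZVP//B3LYP-D3(BJ)/def2-SVP in the gas phase, in electronic energy, above the complex of the two partners. The same start also gives a barrier of 25.1 kcal/mol at ωB97M-V/def2-TZVP//B3LYP-D3(BJ)/def2-SVP in the gas phase, in free energy (low modes after Grimme, 1 M), above the complex of the two partners.

Now for where the step leads. The path ends with a reaction energy of -44.3 kcal/mol at ωB97M-V/def2-TZVP//B3LYP-D3(BJ)/def2-SVP in the gas phase, in electronic energy, between the minima at the two ends of the path. The geometry method has a reaction energy of -41.3 kcal/mol at B3LYP-D3(BJ)/def2-SVP in the gas phase, in electronic energy, between the minima at the two ends of the path. The relaxed molecules give a reaction energy of -49.8 kcal/mol at ωB97M-V/def2-TZVP//B3LYP-D3(BJ)/def2-SVP in the gas phase, in electronic energy, between the separate, relaxed molecules of the two sides. The blind forecast of -42.0 kcal/mol for the reaction energy in electronic energy between the separate, relaxed molecules of the two sides at ωB97M-V/def2-TZVP//B3LYP-D3(BJ)/def2-SVP in the gas phase came out 7.8 kcal/mol too high.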